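`CC/[CH:3]=[CH:5]/C(=[OH+])[C:6](C(F)(F)F)=[CH2:8]`

What does it cost to join C8 to C3? The reaction as drawn is `CC/[CH:3]=[CH:5]/C(=[OH+])[C:6](C(F)(F)F)=[CH2:8]>>CC[C@@H:3]1[CH2:8][C+:6](C(F)(F)F)C(O)=[CH:5]1`. As drawn, from left to right, this step is a Nazarov cyclisation. Before any figure, the drawing has to be read. The protonated carbonyl carbon stands between two alkene arms. In one arm, C5 is double-bonded to C3, and C3 carries an ethyl group. In the other, C6 carries a trifluoromethyl group and is double-bonded to C8, a methylene end. C8-C3 forms, and the drawing shows no bond breaking. C5-C3 drops to a single bond. C8-C6 drops to a single bond. The product `CC[C@H]1C=C(O)[C+](C(F)(F)F)C1` holds a five-membered ring, with a hydroxyl group on its carbon-carbon double bond and the cationic centre on the carbon bearing the trifluoromethyl group.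

Three things have to be known about the saddle point: how long the new bond is, how much of it exists, and what has become of the two double bonds. By bond order is meant the Wiberg bond order in the IAO basis, by charge the IAO charge. The optimised transition state has C8-C3 measuring 2.02 Å at the transition state, and the product has C8-C3 measuring 1.54 Å at the product end of the path. The new link carries a bond order of 0.47 for C8-C3 at the transition state, and C8-C3 has made 47% of its change in bond order. What remains of the two arms? The same structure has a bond order of 1.39 for C8-C6 and a bond order of 1.35 for C5-C3.

Do the two ends of the new bond change in electron population on the way? C8 carries -0.16 e on C8 at the reactant end of the path, then -0.20 e on C8 at the transition state. C3 carries 0.05 e on C3 at the reactant end of the path, then -0.02 e on C3 at the transition state.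

Where on the path does this structure lie? The transition state is central. Is any intermediate stage passed through? The path runs in one stage.

Now for the cost. Unless something else is named, an energy here is a free energy (low modes after Grimme, 1 M) at B3LYP-D3(BJ)/def2-SVP in the gas phase, and a barrier is counted from the minimum at the reactant end of the path. How much does the answer depend on the method? Keeping the structures of the saddle point and of the minima on both sides as B3LYP-D3(BJ)/def2-SVP gave them, the barrier in free energy (low modes after Grimme, 1 M) above the minimum at the reactant end of the path in the gas phase is 21.2 kcal/mol at B3LYP-D3(BJ)/def2-SVP, 21.7 kcal/mol at B3LYP-D3(BJ)/6-31G(d), 17.8 kcal/mol at PBE0-D3(BJ)/def2-TZVP and 20.4 kcal/mol at ωB97X-D/def2-TZVP. And where does the step end? The calculation places the product at a reaction energy of 5.4 kcal/mol in free energy (low modes after Grimme, 1 M) between the minima at the two ends of the path at B3LYP-D3(BJ)/def2-SVP in the gas phase.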